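The bonds to make and break in `C[C:5]#[N+:10][N-:6][C:2](c1cccc(F)c1)=[C:8](C)[CH3:3]>>C/[CH:5]=[N:10]/[N:6]=[C:2](/c1cccc(F)c1)[C:8](C)=[CH2:3]` are H3-C5, which forms, and H3-C3, which breaks. The step drawn here, read from left to right, is a [1,6] shift of hydrogen from a methyl group, cis to the dipole on the far carbon of the vinyl group, to the nitrile carbon of an N-vinyl nitrile imine, giving an azine. This shift is one of two rival steps of this nitrile imine, and this calculation does not show it to beat the other, ring closure to a 4H-pyrazole.

On the left, C5 is the nitrile carbon: it carries a methyl group and has a triple bond to N10. N10 bears a formal positive charge and is joined to N6, which bears a formal negative charge. N6 is bonded to C2, the vinyl carbon that also carries a phenyl ring with fluorine meta to the point of attachment. C2 has a double bond to C8, and C8 carries two methyl groups. One of these is C3, a carbon with three hydrogens, and H3 is one of the three. Counting from C3 through C8, C2, N6 and N10 to C5 gives a chain of six atoms, with C3 at one end and C5 at the other.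

On the right, H3 has passed from C3 to C5, and N10-C5 is drawn as a double bond in place of the triple bond. C3 is now a methylene end, as C3-C8 rises to a double bond and C8-C2 drops to a single bond. C2-N6 rises to a double bond. Neither nitrogen in the product bears a formal charge.

The zero of every barrier is the reactant at its lowest located minimum; one level serves throughout, B3LYP-D3(BJ)/def2-SVP, and the energies are electronic; a solvent model enters by single points alone, on the geometries optimised in the gas phase. In the gas phase this step's barrier is 22.5 kcal/mol; in a conductor-like polarizable continuum model of acetonitrile it is 21.4 kcal/mol, and the shift is -1.1 kcal/mol. Among the steps counted for the class, 99 in all, the same change of medium shifts the barrier by -0.7 kcal/mol in the median, and by -1.1 kcal/mol to -0.3 kcal/mol in eight of ten; this step belongs to those counted and lies at the lower edge of that span. Turning to a further step of this class, take 0.7 kcal/mol off its barrier in the gas phase to estimate the one in the conductor-like model of acetonitrile, plus or minus 0.4 kcal/mol, the farthest that the span runs from its median; such a margin leaves the continuum model's own error aside; more than half of the median shift is margin here (0.4 kcal/mol of 0.7 kcal/mol): the direction carries to a further step, the size much less so. For the step at hand, 22.5 kcal/mol less 0.7 kcal/mol gives 21.8 kcal/mol, while the conductor-like model of acetonitrile gives 21.4 kcal/mol, and that leaves 0.4 kcal/mol, inside the margin; the barrier in the gas phase, left as it is, lies 1.1 kcal/mol from the value computed in the conductor-like model of acetonitrile.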